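`N#C[C:2]([CH:1]=[CH2:4])=[CH2:9].C[C:6](C1CC1)=[S:7]`

What changes in this ring closure when the cyclopropyl group on C6 gives way to a 2-furyl group?

Start with what the two reactions share. Both use the same diene, `N#C[C:2]([CH:1]=[CH2:4])=[CH2:9]`, and in both the partner carries a carbon-sulfur double bond between C6 and S7, with a methyl group on C6. Here is the cyclopropyl case as drawn: `N#C[C:2]([CH:1]=[CH2:4])=[CH2:9].C[C:6](C1CC1)=[S:7]>>C[C@:6]1(C2CC2)[CH2:4][CH:1]=[C:2](C#N)[CH2:9][S:7]1`. In each reaction two bonds form, C4-C6 and C9-S7, and a six-membered ring closes with the sulfur in it. Inside that ring, C1-C2 rises to a double bond, while C4-C1, C2-C9 and C6-S7 each drop to a single bond.

Now the one difference. The 2-furyl partner is `C[C:6](=[S:7])c1ccco1`, with the 2-furyl group where the cyclopropyl group stood. The change therefore sits directly on C6, an atom that gains a bond, and S7 is its immediate neighbour. How high is the barrier for each member? How far has each new bond come at the transition state, and how is charge spread over the reacting atoms?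

Let us fix the setting for the energies: the setting, unless another is named: electronic energy, ωB97M-V/def2-TZVP//B3LYP-D3(BJ)/def2-SVP, the gas phase, with a barrier measured from the separated molecules. The members are compared by their exo transition states, and the endo ones are left out. In the calculation, going from the cyclopropyl member to the 2-furyl member lowers the barrier in electronic energy above the separated molecules at ωB97M-V/def2-TZVP//B3LYP-D3(BJ)/def2-SVP in the gas phase by 1.4 kcal/mol, from 14.8 kcal/mol to 13.4 kcal/mol. Beside that stands the method used for the geometries, where the barrier in electronic energy above the separated molecules at B3LYP-D3(BJ)/def2-SVP in the gas phase for the cyclopropyl member, 8.1 kcal/mol, is higher than that for the 2-furyl member, 5.2 kcal/mol.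

Now look inside each transition state. For what comes next, charges are IAO charges and bond orders are Wiberg bond orders in the IAO basis, at B3LYP-D3(BJ)/def2-SVP. How far have the two forming bonds come in each member? The mean share of their change in bond order that the two forming bonds have made at the transition state of the 2-furyl member, 42%, is larger than that at the transition state of the cyclopropyl member, 35%. Placed on the path, the transition state of the cyclopropyl member is early, while the transition state of the 2-furyl member is central.

The new group stands on C6. The bond to ask about next is C4-C6, beside its partner C9-S7. Which of the two stands further along in the 2-furyl member? Here the computed structure is plain: at the transition state of the 2-furyl member, C9-S7 is further along than C4-C6. How evenly do the two bonds change in each member? The synchronicity at the transition state of the cyclopropyl member, 0.82, is larger than that at the transition state of the 2-furyl member, 0.43.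

And where does the step end? In the calculation, the reaction energy in electronic energy between the separate, relaxed molecules of the two sides at ωB97M-V/def2-TZVP//B3LYP-D3(BJ)/def2-SVP in the gas phase for the cyclopropyl member, -37.2 kcal/mol, and that for the 2-furyl member, -38.1 kcal/mol, are about the same.

Now the charges on the reacting atoms. Take C6, the carbon that carries the group: the charge on C6 at the transition state of the cyclopropyl member, -0.04 e, is more positive than that at the transition state of the 2-furyl member, -0.11 e. At the other end of the diene, the charge on C9 at the transition state of the 2-furyl member, -0.25 e, is more negative than that at the transition state of the cyclopropyl member, -0.22 e. Then the sulfur itself: the charge on S7 at the transition state of the cyclopropyl member, -0.05 e, is more negative than that at the transition state of the 2-furyl member, 0.13 e.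

Does the charge on S7 at the transition state go along with the barrier here?

In this pair the lower barrier in electronic energy above the separated molecules at ωB97M-V/def2-TZVP//B3LYP-D3(BJ)/def2-SVP in the gas phase goes with the more positive charge on S7 at the transition state.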